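We start at the reactant end of the path and take our time with the drawing. On the board stands the six-membered ring `CCC1=CC(C)(C)SC=C1`, and the step with its labels is `CC[C:5]1=[CH:1][C:9](C)(C)[S:7][CH:2]=[CH:6]1>>CC/[C:5]([CH:1]=[C:9](C)C)=[CH:6]/[CH:2]=[S:7]`. Let us walk round the ring. S7 is the one heteroatom, bonded to C2 on one side and to C9 on the other. C9 is the saturated ring carbon; it carries two methyl groups and is joined to C1. C1 carries one hydrogen and is double-bonded to C5, which bears the ethyl group. From C5 the ring goes on through C6 to C2, and C6 and C2, each with one hydrogen, share the other ring double bond.

As drawn, from left to right, this step is a six-electron ring opening of a 2H-thiopyran, in which the bond from sulfur to the saturated ring carbon breaks, to an open-chain thiocarbonyl compound with a cis middle double bond.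

Now we compare the two sides of the arrow, bond by bond. S7-C9 breaks. S7-C2 rises to a double bond. C9-C1 rises to a double bond. C5-C6 rises to a double bond. C1-C5 drops to a single bond. C6-C2 drops to a single bond. Three double bonds stand on the right where two stood on the left. S7 sits at the end of the open chain, bonded to C2 alone, and C9 keeps its two methyl groups.

The path itself is what we have to follow next, and we need our conventions for it. What follows is electronic energy at B3LYP-D3(BJ)/def2-SVP in the gas phase, with each barrier counted from the minimum at the reactant end of the path, wherever nothing else is named. Bond orders are Wiberg bond orders in the IAO basis and charges are IAO charges.

The bond to look at along the way is S7-C9, the link between the two atoms that part. What are its length and bond order, and what is the energy, at our next stop? The point at 27% of the stretch of the path in which the bonds change has an electronic energy at B3LYP-D3(BJ)/def2-SVP in the gas phase of 15.2 kcal/mol above the minimum at the reactant end of the path, with 2.24 Å for S7-C9 (bond order 0.74).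

Where along the stretch is S7-C9 half changed? S7-C9 is half changed at 49% of the stretch of the path in which the bonds change.

Where does the transition state lie? The transition state comes at 64% of that stretch.

How high does that saddle point stand? The calculation puts the climb at a 22.2 kcal/mol barrier in electronic energy above the minimum at the reactant end of the path at B3LYP-D3(BJ)/def2-SVP in the gas phase. The same saddle point carries a 30.3 kcal/mol barrier in electronic energy above the minimum at the reactant end of the path at ωB97M-V/def2-TZVP//B3LYP-D3(BJ)/def2-SVP in the gas phase.

And how far has S7-C9 changed at the saddle point? At the transition state the breaking bond stands at 71% of its change in bond order; under 40% counts as early and over 60% as late, so it is late; the per cent of the stretch measures something else, the place on the way.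

The path has a single stage.

What are the length and bond order of S7-C9 at the far side of the stretch? The point at 98% of the stretch of the path in which the bonds change has an electronic energy at B3LYP-D3(BJ)/def2-SVP in the gas phase of 20.0 kcal/mol above the minimum at the reactant end of the path, with 2.92 Å for S7-C9 (bond order 0.08).

At 98% of that stretch the path is not yet at its end: the energy there lies 3.2 kcal/mol above the minimum at the product end of the path. The calculation gives a 16.8 kcal/mol reaction energy in electronic energy between the minima at the two ends of the path at B3LYP-D3(BJ)/def2-SVP in the gas phase.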